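`[Pd+:5](<-[P:2](c1ccccc1)(c1ccccc1)c1ccccc1)(<-[OH:3][B-:6](O)([c:1]1ccc(F)cc1)O)[c:4]1c(C(=O)O)[nH]c2c(OCC)nc(OCC)nc21`

A fluorophenyl ring sits on boron B6 through C1, and a fused ring system of a pyrrole and a pyrimidine sits on palladium Pd5 through C4. The step is drawn as `[Pd+:5](<-[P:2](c1ccccc1)(c1ccccc1)c1ccccc1)(<-[OH:3][B-:6](O)([c:1]1ccc(F)cc1)O)[c:4]1c(C(=O)O)[nH]c2c(OCC)nc(OCC)nc21>>[Pd:5](<-[OH:3][B:6](O)O)([c:1]1ccc(F)cc1)(<-[P:2](c1ccccc1)(c1ccccc1)c1ccccc1)[c:4]1c(C(O)=O)[nH]c2c1nc(OCC)nc2OCC`. Of the two aryl groups, the fluorophenyl ring is the one that moves, and the fused ring system stays on Pd5 throughout. As drawn, the step is a transmetalation from boron to palladium. In the drawing of the start, Pd5 carries a positive charge and B6 a negative one, and B6 holds C1 and three oxygens, each with a hydrogen. One of those oxygens, O3, gives both of its electrons to Pd5 and links the metal to boron. P2 belongs to triphenylphosphine, and the arrow from P2 marks it as the second donor on Pd5. On the fused system, the pyrrole carbon beside C4 bears a carboxylic acid, the ring nitrogen bears a hydrogen, and the pyrimidine ring bears two ethoxy groups. In the drawing of the end, both charges are gone, Pd5 holds both aryl groups, and B6 keeps only its three oxygens. The source of the energies and geometries is OrbMol v2 (a neural network potential). The drawing leaves several matters open. Where does the migrating carbon sit before the transfer begins? C1 already touches Pd5 at the start, though the drawing shows no bond between the two. What arrangement do the groups on the metal take during the transfer? At the saddle point the four atoms on Pd5 pair off, C1 across from P2 and O3 across from C4. How far has the aryl group travelled at that point? At the saddle point Pd5-C1 measures 2.15 Å; it is 2.32 Å at the start and 2.02 Å at the end, and C1-B6 is 1.66 Å at the start and 1.95 Å at the saddle point. Pd5-C1 forms and C1-B6 breaks. What happens to boron as it loses the carbon? B6-O3 moves from 1.58 Å through 1.49 Å at the transition state to 1.39 Å, and the sum of the three oxygen-boron-oxygen angles at B6 moves from 329° through 341° at the saddle point to 360°. The potential aims to copy ωB97M-V with def2-TZVPD. Do the other bonds on the metal hold during the transfer? Pd5-C4 comes to 1.96 Å at the saddle, against 1.97 Å at the start and 1.96 Å at the end, and at the start Pd5-O3 is 2.10 Å, at the saddle point 2.12 Å. Values are gas-phase electronic energy, counted from the first minimum. The transfer passes over an 8.3 kcal/mol barrier. The path was followed from a single starting conformer. Counted from the start, the final form is 10.3 kcal/mol lower, and that form faces a barrier of 18.6 kcal/mol for the way back. Only this step of the cycle was computed.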